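Which bonds have to be made and broken in `O=[C:3]1[CH2:7][CH:6]=[C:1](F)[C@@H:9](c2ccccc2)[O:5]1>>O=[C:3]=[O:5].F/[C:1]([CH:6]=[CH2:7])=[CH:9]\c1ccccc1`?

As drawn, from left to right, this step is a retro-hetero-Diels-Alder loss of carbon dioxide from a 3,6-dihydro-2-pyranone to a diene.

Two bonds break, C7-C3 and C9-O5, and no atom takes a new partner.

What does the reactant look like around these bonds? It is a six-membered cyclic ester. C3 carries the carbonyl oxygen and is bonded to O5 and to the methylene carbon C7. C7 is bonded to C6, C6 and C1 share the double bond of the ring, and C9 links C1 to O5.

What sits at the reacting atoms? C1 carries fluorine. C9 is a stereocentre with one hydrogen and a phenyl group. C6 carries one hydrogen.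

What do the two products take from the ring? C3 departs with O5 and the carbonyl oxygen as carbon dioxide, and O5-C3 rises to a double bond. The four carbons C7, C6, C1 and C9 make up the chain of the diene: C7-C6 rises to a double bond, C1-C9 rises to a double bond, and C6-C1 drops to a single bond. In the diene, fluorine and phenyl are drawn cis across C1-C9.

One level serves throughout, B3LYP-D3(BJ)/def2-SVP, and the energies are electronic; the zero of every barrier is the reactant at its lowest located minimum; nothing was optimised in a solvent model: the gas-phase geometries are kept, and the energy in such a model is computed on them as they are.

This step's barrier is 33.3 kcal/mol in the gas phase and 30.4 kcal/mol in a conductor-like polarizable continuum model of toluene: a change of -2.9 kcal/mol.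

Taking the 493 counted steps of the class together, the shift of the barrier has -1.2 kcal/mol as its median and -2.2 kcal/mol to -0.4 kcal/mol as the span of eight in ten; this step is one of the counted; it lies below that span.

Where a further step of this class comes in, the estimate of the barrier in the conductor-like model of toluene is the value in the gas phase less 1.2 kcal/mol; the margin that goes with the estimate is 1.0 kcal/mol, the farthest that the span runs from its median; what the margin covers is the shift's spread among the counted steps, not a model's error; with 1.0 kcal/mol of margin on 1.2 kcal/mol, eight cases of ten share the sign of the shift, while its size runs from -2.2 kcal/mol to -0.4 kcal/mol.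

On the present step 33.3 kcal/mol less 1.2 kcal/mol comes out at 32.1 kcal/mol; the calculation in the conductor-like model of toluene gives 30.4 kcal/mol, a distance of 1.7 kcal/mol, outside the margin; with nothing taken off the gap would be 2.9 kcal/mol. This step's gas-phase barrier is better taken from ωB97M-V/def2-TZVP, which on the same geometries gives 41.0 kcal/mol.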